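Every bond stays the same on both sides of this step: `[N:3]([C:4](=[O:9])[c:5]1[cH:8]cccc1)([CH2:6][CH2:7][CH:1]1CCN(Cc2ccccc2)CC1)[CH2:2]c1ccccc1`. The piperidine ring and its benzyl group stay put as well. I look at N3. It carries C2 of a benzyl group, C6 of a chain and C4 of a benzoyl group. The chain C6-C7 reaches C1 of the piperidine ring. The moving part is C4-N3. The motion is a turn about the carbon-nitrogen bond of a tertiary amide. I want a forecast first, then numbers. OrbMol v2 (a neural network potential) provided the coordinates and energies.

The forecaster saw only the drawing and reasoned from it. The forecaster took the barrier to be mostly the cost of breaking the donation from nitrogen into the carbonyl, and judged that cost smaller here than in a simple alkyl amide. The aryl ring on C4 was thought to start well out of the amide plane, pushed there by the two groups on N3, and to gain little from the carbonyl. At the saddle point those groups were pictured standing across the carbonyl plane, which eased the crowding and let the ring turn toward the carbonyl to win back part of the loss. With nothing around the isolated molecule to support the polar amide, the barrier was put lower still. The end forms differ only in whether C2 or C6 lies on the oxygen side, and the forecaster saw methylene groups of like size and called the forms almost equal, leaning faintly uphill on how the flexible chain packed against the ring. At the saddle point the nitrogen was expected to pucker and the axis to stretch toward a single bond.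

Now the calculation. The potential was fitted to ωB97M-V with def2-TZVPD. In the form it leaves C2 stands on the side of O9, and in the form it reaches C6 does. The dihedral angle O9-C4-N3-C6 is about 160° in the form it leaves, 67° at the saddle and about 0° in the form it reaches. The torsion angle O9-C4-N3-C2 goes from about 0° through -72° at the saddle point to about -170°. At the saddle point C2 and C6 straddle the carbonyl plane and lean toward O9. C4-N3 runs from 1.36 Å through 1.43 Å at the saddle point to 1.36 Å. The guess of 1.44 Å for the axis at the saddle point proved 0.01 Å too long. At the transition state the sum of the three bond angles at N3 comes to about 345°; it is 357° in the form it leaves and 359° in the form it reaches. In the form it leaves C4-O9 is 1.22 Å, at the saddle point 1.21 Å, in the form it reaches 1.22 Å. A turn about C4-C5 comes with the motion. The tilt about C4-C5, counted from flat, moves from about 55° through about 0° at the saddle to about 60°. The group joined through C6-C7 turns as well. The dihedral angle N3-C6-C7-C1 moves from about 160° in the form it leaves to -157° at the transition state and to about -175° in the form it reaches.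

I turn to the energies. Energies are gas-phase electronic energy, measured from the first minimum. I find a saddle point 18.7 kcal/mol above the start. One starting conformer stands behind the barrier. On the barrier the forecaster said 14.0 kcal/mol, which is 4.7 kcal/mol too low. I also note 16.1 kcal/mol for the reverse step. The second minimum sits 2.6 kcal/mol above the first. For the end minus the start the forecast was 0.2 kcal/mol, 2.4 kcal/mol too low. Just one of the two paths over the top was calculated.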